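Start with the drawing: `CCC[CH2:4][C:8][O:3]C>>CCC/[CH:4]=[CH:8]/[O:3]C`. C8 carries the methoxy group through O3 and has C4 as its only carbon neighbour. C4 carries a propyl chain and two hydrogens, and one of these, H4, is the atom that moves. The step drawn here, read from left to right, is a 1,2-shift of hydrogen in a singlet carbene.

The bookkeeping is short: the H4-C8 bond forms, the H4-C4 bond breaks, and C4-C8 rises to a double bond. In the product, the propyl chain sits on C4, and the methoxy group and the former H4 sit on C8. That leaves several things to ask. How far is H4 from each of its two carbons at the transition state? How far has each bond changed there? What happens to C8-O3, drawn single on both sides? Where does charge go as the hydrogen crosses? How high is the climb, and where does the step end?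

Take the two ends of the path first: the optimised structures have H4-C4 at 1.11 Å at the reactant end of the path and H4-C8 at 1.09 Å at the product end of the path. The two contacts of the moving hydrogen come out in the calculation as 1.31 Å for H4-C8 and 1.34 Å for H4-C4 at the transition state.

Now the bonds themselves. Bond orders are Wiberg bond orders in the IAO basis and charges are IAO charges, at B3LYP-D3(BJ)/def2-SVP. The bond being made and the bond being broken stand at H4-C8 with a bond order of 0.47 at the transition state and H4-C4 with a bond order of 0.44. H4-C8 has covered 49% of the way to its product bond order, and H4-C4 has covered 53% of the way to its product bond order. On average the two forming and breaking bonds stand at 51% of their change in bond order, and the saddle point is central. The path has a single stage. The two neighbouring bonds have C4-C8 with a bond order of 1.44 at the transition state and C8-O3 with a bond order of 1.19.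

On charge, the moving hydrogen has 0.12 e on H4 at the reactant end of the path, then 0.21 e on H4 at the transition state. The carbon it leaves has -0.27 e on C4 at the reactant end of the path, then -0.17 e on C4 at the transition state. The carbon it joins has -0.01 e on C8 at the reactant end of the path, then -0.11 e on C8 at the transition state.

Now the climb. Barriers are counted from the minimum at the reactant end of the path; unless something else is named they are given in electronic energy, in the gas phase, at B3LYP-D3(BJ)/def2-TZVP//B3LYP-D3(BJ)/def2-SVP. The calculation gives a 21.2 kcal/mol barrier in electronic energy above the minimum at the reactant end of the path at B3LYP-D3(BJ)/def2-TZVP//B3LYP-D3(BJ)/def2-SVP in the gas phase. Does a solvent continuum touch that? Going from the gas phase to the SMD (solvation model based on density) continuum model of acetonitrile at B3LYP-D3(BJ)/def2-SVP, in electronic energy, moves the barrier, counted from the reactant at its lowest located minimum, by 0.3 kcal/mol, which counts as about the same. The step ends with a reaction energy in electronic energy between the minima at the two ends of the path at B3LYP-D3(BJ)/def2-TZVP//B3LYP-D3(BJ)/def2-SVP in the gas phase that comes to -49.5 kcal/mol.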